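`C=C[N:9]=[N+:2]=[N-:3].CCC(=O)[C:8](C)=[CH2:5]`

As drawn, a vinyl group sits on N9 of the azide, and C8 of the alkene carries a methyl group and the carbonyl carbon of an ethyl ketone: `C=C[N:9]=[N+:2]=[N-:3].CCC(=O)[C:8](C)=[CH2:5]>>C=C[N:9]1[N:2]=[N:3][C@@:8](C)(C(=O)CC)[CH2:5]1`.

The azide is a chain of three nitrogens, N9, N2 and N3, attached to the vinyl group through N9. N2 in the middle bears the formal positive charge, and N3 at the far end bears the formal negative charge. The other molecule is an unsaturated ketone. Its carbon-carbon double bond runs from C8 to C5, C5 is a bare methylene end, and the carbonyl group stands directly next to the double bond.

The azide adds across that double bond. At one end N9-C5 forms, joining the vinyl-bearing nitrogen to the methylene carbon. At the other end N3-C8 forms, joining the terminal nitrogen to the substituted carbon. N9-N2 drops to a single bond, and C5-C8 drops to a single bond. The product has a new ring of five atoms, N9, N2, N3, C8 and C5, and the formal charges are gone. N9 now has three single bonds, and C8 now bears four different groups.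

A card (a summary in numbers, counted over reactions of one class) of this reaction's class rests on 35 reactions that we have computed ourselves; each is, as drawn, a 1,3-dipolar cycloaddition of an azide to an alkene; they all pair an azide with 1,1-dicyanoethene or a 1,1-disubstituted alkene; the card takes, of each reaction, the path that bonds the substituted carbon of the alkene to the terminal nitrogen of the azide. Measured from the separated molecules, every barrier here is an electronic energy at ωB97M-V/def2-TZVP//B3LYP-D3(BJ)/def2-SVP in the gas phase. From 15.1 kcal/mol to 22.0 kcal/mol run the middle eight tenths of the card's barriers; the median of all is 17.1 kcal/mol. The card checks itself: one member is left out and estimated by the median of the rest, and so each in turn; the mean miss is 2.6 kcal/mol, and for 51% of the members the estimate comes within two kcal/mol. For this reaction the estimate, the median of the other members, is 16.9 kcal/mol. Computed, this reaction's barrier comes to 18.3 kcal/mol. Among the card's barriers this one lies inside the span that holds eight of ten. At 1.4 kcal/mol too low, the estimate's miss is smaller than the card's mean error of 2.6 kcal/mol. At the saddle point, the card has N9-C5 between 1.92 Å and 2.16 Å in eight of ten reactions and estimates 2.04 Å; calculated: 2.08 Å; the card has N3-C8 between 2.17 Å and 2.38 Å in eight of ten reactions and estimates 2.26 Å; calculated: 2.26 Å. N3-C8 is the longer of the two forming bonds in the card's estimate and in the calculation alike.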